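What sits on the atoms that react in `CC(C)Cc1ccc[n:1][c:8]1[N:4]=[N+:3]=[N-:6]>>CC(C)Cc1ccc[n:1]2[c:8]1[n:4][n:3][n:6]2`? On the left, N1 is the nitrogen of a six-membered ring and carries no group of its own. Its ring neighbour C8 bears the azide chain, with N4 attached to C8, N3 in the middle and N6 at the open end. As drawn, N3 has a formal plus charge and N6 a formal minus charge. The ring carbon on the other side of C8 bears the isobutyl group, which stands outside the bond changes. On the right, N6 is attached to N1, and a five-membered ring of N1, C8, N4, N3 and N6 shares the C8 and N1 edge with the six-membered ring. The one new bond as drawn is N1-N6.

As drawn, from left to right, this step is an azide-tetrazole ring closure.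

A sceptic wants to know three things here. How high is the barrier, what separates the two sides in energy, and how much of each number belongs to the level that produced it? The saddle point and the minima on both sides were optimised at B3LYP-D3(BJ)/def2-SVP, and every other level below is a single point on those geometries.

Barriers are counted from the reactant at its lowest located minimum; unless something else is named they are given in electronic energy, in the gas phase, at B3LYP-D3(BJ)/def2-SVP. The calculation gives a 20.0 kcal/mol barrier in electronic energy above the reactant at its lowest located minimum at B3LYP-D3(BJ)/def2-SVP in the gas phase. Between the two sides it finds a reaction energy of -0.4 kcal/mol in electronic energy between the separate, relaxed molecules of the two sides at B3LYP-D3(BJ)/def2-SVP in the gas phase.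

What happens to these numbers at a different functional? Start with M06-2X/6-311+G(d,p), where the saddle point stands at a 22.3 kcal/mol barrier in electronic energy above the reactant at its lowest located minimum at M06-2X/6-311+G(d,p)//B3LYP-D3(BJ)/def2-SVP in the gas phase. In electronic energy in the gas phase, the change from B3LYP-D3(BJ)/def2-SVP to M06-2X/6-311+G(d,p)//B3LYP-D3(BJ)/def2-SVP raises the barrier, counted from the reactant at its lowest located minimum, by 2.3 kcal/mol. And the two sides? Those single points return a reaction energy of -4.1 kcal/mol in electronic energy between the separate, relaxed molecules of the two sides at M06-2X/6-311+G(d,p)//B3LYP-D3(BJ)/def2-SVP in the gas phase.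

What if the functional stays and the basis set is exchanged? The next level to check is M06-2X/def2-TZVP, and it yields a 23.3 kcal/mol barrier in electronic energy above the reactant at its lowest located minimum at M06-2X/def2-TZVP//B3LYP-D3(BJ)/def2-SVP in the gas phase. In electronic energy in the gas phase, the change from B3LYP-D3(BJ)/def2-SVP to M06-2X/def2-TZVP//B3LYP-D3(BJ)/def2-SVP raises the barrier, counted from the reactant at its lowest located minimum, by 3.3 kcal/mol. For the two sides, the same level yields a reaction energy of -3.8 kcal/mol in electronic energy between the separate, relaxed molecules of the two sides at M06-2X/def2-TZVP//B3LYP-D3(BJ)/def2-SVP in the gas phase.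

One question remains: what comes of keeping that basis set and exchanging the functional? The answer from ωB97M-V/def2-TZVP is a 19.9 kcal/mol barrier in electronic energy above the reactant at its lowest located minimum at ωB97M-V/def2-TZVP//B3LYP-D3(BJ)/def2-SVP in the gas phase. In electronic energy in the gas phase, the change from B3LYP-D3(BJ)/def2-SVP to ωB97M-V/def2-TZVP//B3LYP-D3(BJ)/def2-SVP moves the barrier, counted from the reactant at its lowest located minimum, by 0.1 kcal/mol, which counts as about the same. The two sides there stand at a reaction energy of -6.2 kcal/mol in electronic energy between the separate, relaxed molecules of the two sides at ωB97M-V/def2-TZVP//B3LYP-D3(BJ)/def2-SVP in the gas phase.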